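How high is the barrier when this azide meets this cyano group, and where on the path does it lie?

Good question. Let us take it slowly and begin at the reactant end of the path, with the two molecules as they are drawn. The reaction is `C[N:8]=[N+:5]=[N-:6].O=S(=O)(c1ccc(Cl)cc1)[C:4]#[N:7]>>C[n:8]1[n:5][n:6][n:7][c:4]1S(=O)(=O)c1ccc(Cl)cc1`. The step drawn here, read from left to right, is a 1,3-dipolar cycloaddition of an organic azide to a cyano group.

Read the left side atom by atom. The azide is a chain of three nitrogens. N8 carries the methyl group and is doubly bonded to N5; N5 bears the formal positive charge and is doubly bonded to N6; and N6 bears the formal negative charge. In the other molecule, C4 is triply bonded to N7 and singly bonded to the sulfur of a sulfonyl group, and that sulfur also carries a chlorophenyl ring.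

Now read the right side. The product has a five-membered ring made of four nitrogens and one carbon. The labels on the two sides tell you what has to happen: the end of the chain that carries the methyl group joins the carbon, and the other end of the chain joins the nitrogen of the cyano group. Two bonds form, N8-C4 and N6-N7. The methyl group stays on N8, the sulfonyl group stays on C4, and N5-N6 and C4-N7 remain in place as bonds of the ring. No bond of the drawing breaks, and every atom of the two molecules ends up in the single product.

That is all the drawing can tell you, so we turn to the calculation and its two conventions. For the energies, unless something else is named, barriers are counted from the complex of the two partners and given in electronic energy, in the gas phase, at B3LYP-D3(BJ)/def2-SVP. For the bonds, bond orders are Wiberg bond orders in the IAO basis.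

Keep your eye on N8 and C4 at one end of the chain, and on N6 and N7 at the other. Where does the transition state lie? The transition state is reached at 39% of the stretch of the path in which the bonds change. Here, the point at 39% of the stretch of the path in which the bonds change has an electronic energy at B3LYP-D3(BJ)/def2-SVP in the gas phase of 15.8 kcal/mol above the complex of the two partners, with 1.86 Å for N8-C4 (bond order 0.44), 2.32 Å for N6-N7 (0.26).

How far have the two forming bonds come at this point? At the transition state the two forming bonds stand, on average, at 27% of their change in bond order; under 40% counts as early and over 60% as late, so it is early; the per cent of the stretch measures something else, the place on the way.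

How high, then, is the barrier you asked about? The climb comes out as a 15.8 kcal/mol barrier above the complex of the two partners, in electronic energy at B3LYP-D3(BJ)/def2-SVP in the gas phase. Right beside it stands a 20.0 kcal/mol barrier above the complex of the two partners, in electronic energy at ωB97M-V/def2-TZVP//B3LYP-D3(BJ)/def2-SVP in the gas phase.

Along the path the bonds change in one stage. Now return to N8-C4 and N6-N7 at one other point of the path.

The point at 99% of the stretch of the path in which the bonds change has an electronic energy at B3LYP-D3(BJ)/def2-SVP in the gas phase of 27.5 kcal/mol below the complex of the two partners, with 1.37 Å for N8-C4 (bond order 1.21), 1.45 Å for N6-N7 (1.19). From the point at 99% of that stretch the energy has 6.9 kcal/mol yet to fall to the minimum at the product end of the path. The step as a whole has a -34.4 kcal/mol reaction energy between the minima at the two ends of the path, in electronic energy at B3LYP-D3(BJ)/def2-SVP in the gas phase.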